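How high is the barrier in the step `c1coc([C:2](/[CH:6]=[CH:3]/COC[CH:9]=[CH2:7])=[CH2:8])c1>>c1coc([C:2]2=[CH:6][C@@H:3]3COC[C@H:9]3[CH2:7][CH2:8]2)c1`, and what does its transition state look like?

Let us begin with what the forecaster could see and what it could not. It could see the drawn structures and the bonds that change. It could see no number from the calculation. You are in the same position at the start, so we will read the structures in the same way.

The step drawn here, read from left to right, is an intramolecular Diels-Alder reaction.

Take the reactant `[CH2:7]=[CH:9]COC/[CH:3]=[CH:6]/[C:2](=[CH2:8])c1ccco1` atom by atom. C8 is a terminal methylene carbon joined by a double bond to C2, and C2 carries the furan ring. C2 is joined to C6, and C6 is joined by a double bond to C3. That chain of four carbons is the diene. From C3 an arm runs through a methylene group, an oxygen and a second methylene group to C9, and C9 is joined by a double bond to the terminal carbon C7. That vinyl end is the dienophile. Two bonds form: C3-C9 and C8-C7. In the drawing, C6-C2 rises to a double bond, while C3-C6, C2-C8 and C9-C7 each drop to a single bond. The product `C1=C(c2ccco2)CC[C@@H]2COC[C@@H]12` has a six-membered ring of carbon fused to a five-membered ring that holds the oxygen.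

The path in question is the trans one. The two rings meet at a reacting carbon-carbon bond, and at the saddle point the two atoms on its carbons that lie in neither ring are on opposite sides of that bond.

The forecaster reasoned that neither partner was activated. It thought a plain terminal alkene and a diene with only a mildly electron-rich furyl group would match weakly in their orbitals, and that this should make the barrier high. It expected the tether to remove much of the cost that an intermolecular reaction would pay. It also expected the trans junction to add a penalty on top.

The forecaster expected the two forming bonds to be unequal. It reasoned that the short tether would pull C3 and C9 close before the other pair could approach. It thought the electronic bias should stay weak with an unactivated alkene. It expected C3-C9 to be the shorter bond and C8-C7 to be noticeably longer.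

The forecaster concluded that a cycloaddition of unactivated partners should sit near the middle of its path. It expected a central transition state.

Now to the calculation. The setting, unless another is named: free energy (harmonic, 1 atm), ωB97M-V/def2-TZVP//B3LYP-D3(BJ)/def2-SVP, the gas phase, with a barrier measured from the reactant at its lowest located minimum.

For this path the calculation gives a barrier that comes to 27.6 kcal/mol above the reactant at its lowest located minimum, in free energy (harmonic, 1 atm) at ωB97M-V/def2-TZVP//B3LYP-D3(BJ)/def2-SVP in the gas phase. The blind forecast of 30.0 kcal/mol for the barrier in free energy (harmonic, 1 atm) above the reactant at its lowest located minimum at ωB97M-V/def2-TZVP//B3LYP-D3(BJ)/def2-SVP in the gas phase lies 2.4 kcal/mol over the calculated value.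

Across the whole step, the two ends of the path are separated by a reaction energy that comes to -32.9 kcal/mol between the reactant and the product, each at its lowest located minimum, in free energy (harmonic, 1 atm) at ωB97M-V/def2-TZVP//B3LYP-D3(BJ)/def2-SVP in the gas phase.

Next comes the geometry. The ether arm links C3 to C9. That pair is the one to look at now. The optimised structure has a C3-C9 distance of 2.24 Å at the transition state, and the product end brings a C3-C9 distance of 1.53 Å at the product end of the path. The blind forecast of 2.15 Å for C3-C9 at the transition state is 0.09 Å shorter than the calculated value and counts as a hit.

The other new bond joins C8, at the end of the diene, to C7. The saddle point has a C8-C7 distance of 2.29 Å at the transition state, with a C8-C7 distance of 1.54 Å at the product end of the path to come. The blind forecast of 2.35 Å for C8-C7 at the transition state is 0.06 Å longer than the calculated value and counts as a hit.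

C8-C7 at the transition state, 2.29 Å, is longer than C3-C9, 2.24 Å.

One more convention is needed for the electrons at the saddle point. The charges are IAO charges and the bond orders are of Wiberg's kind, in the IAO basis, at B3LYP-D3(BJ)/def2-SVP.

The forming pair shows a C3-C9 bond order of 0.30 at the transition state and a C8-C7 bond order of 0.36. Along the diene the calculation has a C6-C2 bond order of 1.29, a C3-C6 bond order of 1.53 and a C2-C8 bond order of 1.46. The link in the dienophile stands at a C9-C7 bond order of 1.55.

Measured against the two ends of the path, C3-C9 has made 30% of its change in bond order, and C8-C7 has made 35% of its change in bond order. The two forming bonds have made 33% of their change in bond order on average.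

Their timing comes next: C8-C7 and C3-C9 are about equally far along at the transition state, and along the path C8-C7 and C3-C9 change together. Seen as a whole, the path runs in one stage.

That leaves the place of the saddle point on the path. The blind forecast that the transition state would be central does not hold: this is an early transition state.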